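Two bonds have to break in `CC[C@H]1[C@@H](C=O)[C@:5]2(C)[N:9]=[N:4][C@H:1]1[N:2]=[N:6]2>>CC[C@H]1[C@@H](C=O)[C:5](C)=[N:9][N:4]=[CH:1]1.[N:2]#[N:6]`: C5-N6 and N2-C1. Nothing new is joined, since every bond on the right-hand side links atoms that are already neighbours on the left.

The starting material is a cage with three bridges between two carbon bridgeheads. C1 carries a hydrogen and C5 carries the methyl group. One bridge is N4 and N9, joined by a double bond, with N4 on C1 and N9 on C5. Another bridge is N2 and N6, also joined by a double bond, with N2 on C1 and N6 on C5. The remaining bridge is two saturated carbons: the one with the ethyl group is bonded to C1, and the one with the formyl group is bonded to C5. Counted through any two bridges, the cage has three six-membered rings.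

With C5-N6 and N2-C1 broken, N2 and N6 leave as a molecule of dinitrogen, and N6-N2 rises to a triple bond. Each of C5 and C1 then has a free valence, and the other nitrogen bridge takes this up: C5-N9 rises to a double bond, C1-N4 rises to a double bond, and N4-N9 drops to a single bond. The organic product is a single six-membered ring with two adjacent nitrogens and two carbon-nitrogen double bonds. C1 and C5 are stereocentres on the left and double-bonded carbons on the right, so two stereocentres go and two remain.

The practical question is how high the saddle point for losing dinitrogen stands.

Each number in a solvent rests on single points at the gas-phase geometries, in electronic energy at B3LYP-D3(BJ)/def2-SVP, and is set against the gas phase; the barrier is counted from the minimum at the reactant end of the path; up to 0.5 kcal/mol counts as about the same. The calculation finds a barrier of 10.7 kcal/mol in the gas phase for this loss of dinitrogen. The step leads from the cage `CC[C@@H]1[C@H:1]2[N:4]=[N:9][C@:5](C)([N:6]=[N:2]2)[C@@H]1C=O` to the ring `CC[C@@H]1[CH:1]=[N:4][N:9]=[C:5](C)[C@@H]1C=O` and dinitrogen `[N:2]#[N:6]`. The conductor-like model lowers the barrier by 0.2 kcal/mol in acetonitrile and leaves it unchanged to the tenth of a kcal/mol in toluene: both count as about the same as in the gas phase. SMD raises the barrier by 0.2 kcal/mol in acetonitrile and raises it by 0.1 kcal/mol in toluene: both count as about the same as in the gas phase. Which of the two continuum models is used, the conductor-like one or SMD, moves the barrier by no more than 0.5 kcal/mol for either solvent. The formyl group stands outside the bonds that change, as do the ethyl and methyl groups. Charges are IAO charges. The labelled atoms are the bridgehead carbons C1 and C5 and the four bridge nitrogens N2, N4, N6 and N9; at them C5-N6 and N2-C1 break, C5-N9 and C1-N4 each rise to a double bond, N4-N9 drops to a single bond and N6-N2 rises to a triple bond. At the transition state the labelled atoms bear about as much charge, signs aside, as at the reactant end of the path. Of every 100 steps computed alike whose labelled atoms bear about as much charge, signs aside, at the transition state, acetonitrile in the conductor-like model lowers the barrier in 51, leaves it about the same in 33 and raises it in 16: this step is one of the 33 with about the same barrier; in SMD acetonitrile leaves this step's barrier about the same.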